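Seeing `Clc1ccc([NH2+:4][BH3-:5])cc1.O=[C:2]=[O:3]>>Clc1ccc([NH:4][BH2:5])cc1.O=[CH:2][OH:3]`, the forecaster thought of both hydrogens moving in one kinetic event.

The step drawn here, read from left to right, is a transfer of two hydrogens from an amine borane to carbon dioxide.

Partner A is `[BH3-:5][NH2+:4]c1ccc(Cl)cc1`, which bears N4, B5, H4 and H5, and partner B is `O=[C:2]=[O:3]`, which bears C2 and O3.

The drawing can be read before any energy comes in. On the left, N4 carries H4 and B5 carries H5. N4 has a formal plus charge and B5 a formal minus charge, and both formal charges are gone on the right. The nitrogen also sits on a ring with chlorine in the para position. H4-N4 and B5-H5 break, and H4-O3 and H5-C2 form. C2 and O3 stay bonded to each other, and so do B5 and N4.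

The forecaster reasoned that H5 would travel to C2 as a hydride and that H4 would travel to O3 as a proton. It reasoned that the ring with its chlorine would pull electron density from N4 and make H4 more acidic. The same pull should reach B5 through N4 and leave H5 less eager to attack carbon. The forecaster judged the hydride move to be the harder part of the step, with a weakly electrophilic carbon as its target. The forecaster concluded that the aryl group would not lower the barrier much. Bringing two molecules together should also carry an entropy penalty in the free energy. The forecaster inferred its barrier from those two costs.

The forecaster pictured the geometry next. It expected B5-H5 to be stretched from its normal length and H5-C2 to be still incomplete, since C2 would only be starting to bend out of its straight line. The forecaster concluded that the transition state would be central, with the old bonds partly broken and the new ones partly formed.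

Now to the calculation. The path runs in one stage. For the energies, what follows is free energy (harmonic, 1 M) at ωB97X-D/def2-TZVP on geometries from B3LYP-D3(BJ)/def2-SVP in the gas phase wherever nothing else is named, with each barrier counted from the separated molecules.

What do the two partners pay to reach the transition state, and what do they get back on meeting? The 36.3 kcal/mol of electronic energy to distort partner A, the 36.5 kcal/mol of electronic energy to distort partner B and the electronic interaction energy of -58.9 kcal/mol between them add up to the barrier of 13.9 kcal/mol in electronic energy above the separated molecules at B3LYP-D3(BJ)/def2-SVP in the gas phase. Of the two reshaping costs, the electronic distortion energy of partner A at B3LYP-D3(BJ)/def2-SVP in the gas phase, 36.3 kcal/mol, and that of partner B, 36.5 kcal/mol, are about the same.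

Then the frontier orbitals of the two partners. The gap from the HOMO of partner B to the LUMO of partner A at B3LYP-D3(BJ)/def2-SVP, 9.0 eV, is larger than the gap from the HOMO of partner A to the LUMO of partner B at B3LYP-D3(BJ)/def2-SVP, 7.8 eV.

Does a continuum solvent change the electronic barrier? Going from the gas phase to the SMD (solvation model based on density) continuum model of toluene at B3LYP-D3(BJ)/def2-SVP, in electronic energy, raises the barrier, counted from the separated molecules, by 2.1 kcal/mol. For the other solvent, going from the gas phase to the SMD (solvation model based on density) continuum model of acetonitrile at B3LYP-D3(BJ)/def2-SVP, in electronic energy, raises the barrier, counted from the separated molecules, by 5.4 kcal/mol.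

How high is the free-energy climb? Across the functionals, with the saddle point and the minima on both sides kept as optimised at B3LYP-D3(BJ)/def2-SVP, the barrier in free energy (harmonic, 1 M) above the separated molecules in the gas phase comes to 20.8 kcal/mol at B3LYP-D3(BJ)/def2-SVP, 25.8 kcal/mol at M06-2X/6-31G(d), 26.7 kcal/mol at M06-2X/def2-TZVP, 28.4 kcal/mol at ωB97M-V/def2-TZVP and 28.5 kcal/mol at ωB97X-D/def2-TZVP. The blind forecast of 31.0 kcal/mol for the barrier in free energy (harmonic, 1 M) above the separated molecules at ωB97X-D/def2-TZVP//B3LYP-D3(BJ)/def2-SVP in the gas phase lies 2.5 kcal/mol over the calculated value.

Between the two ends of the step lies a -4.2 kcal/mol reaction energy in free energy (harmonic, 1 M) between the separate, relaxed molecules of the two sides at ωB97X-D/def2-TZVP//B3LYP-D3(BJ)/def2-SVP in the gas phase.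

Next, the geometry of the moving hydrogens. On the boron side the calculation has a B5-H5 distance of 1.22 Å at the reactant end of the path and a B5-H5 distance of 1.46 Å at the transition state. On that length, the forecast of 1.38 Å for B5-H5 is 0.08 Å shorter than the calculated value and counts as a hit.

On the carbon side the optimised structures show an H5-C2 distance of 1.12 Å at the product end of the path and an H5-C2 distance of 1.27 Å at the transition state. The forecast of 1.50 Å for H5-C2 is 0.23 Å longer than the calculated value.

The other moving hydrogen, H4, comes with an H4-N4 distance of 1.23 Å and an H4-O3 distance of 1.27 Å.

How far has each bond come? Bond orders are Wiberg bond orders in the IAO basis and charges are IAO charges, at B3LYP-D3(BJ)/def2-SVP. Of the two bonds that break, the bond order of H4-N4 at the transition state, 0.48, is larger than that of B5-H5, 0.39. Of the two that form, the bond order of H5-C2 at the transition state, 0.53, is larger than that of H4-O3, 0.38. Among the heavy atoms the transition state has a C2-O3 bond order of 1.42 at the transition state and a B5-N4 bond order of 0.92.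

Charge passes between the partners as well: partner A has given up 0.33 e of charge at the transition state, and partner B has taken up 0.33 e of charge at the transition state.

Counted as progress, B5-H5 stands at 60% of its change in bond order at the transition state, and H4-N4 stands at 45% of its change in bond order. At the transition state, B5-H5 is further along than H4-N4. For the hydrogen on its way to carbon, B5-H5 and H5-C2 are about equally far along at the transition state. For the hydrogen on its way to oxygen, H4-N4 and H4-O3 are about equally far along at the transition state.

On average the four forming and breaking bonds stand at 52% of their change in bond order at the transition state, and the structure has a synchronicity of 0.90 at the transition state. The blind forecast that the transition state would be central holds: this is a central transition state.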